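`[H]/N=C(\[C:5](N)=[C:4](O)O)[NH2:6]`

Two hydroxyl groups sit on C4 and an amino group on C5, and a double bond joins these two carbons in `[H]/N=C(\[C:5](N)=[C:4](O)O)[NH2:6]`. The third neighbour of C5 is an unlabelled amidine carbon, which bears an imino group and the amino nitrogen N6. The step as drawn is `[H]/N=C(\[C:5](N)=[C:4](O)O)[NH2:6]>>[H]/N=C1\[C-:5](N)[C:4](O)(O)[NH2+:6]1`. In this step, as in every member of its class, a carbon-nitrogen bond forms and a carbon-carbon double bond becomes a single bond; the members are steps that start from one molecule, all from a public data set and recomputed here. The class takes in which changing bonds share an atom and leaves out all else in a structure; in size the members go up to 10 non-hydrogen atoms. The reactant is one open-chain, uncharged molecule. Its backbone runs from C4 through C5 and the amidine carbon to N6, so the two atoms that become bonded stand at the ends of a chain of four atoms. N6 carries two hydrogens and a single bond to the amidine carbon, and C4 is a doubly bonded carbon with two oxygens as its other neighbours. In the step, the new bond C4-N6 forms and C4-C5 drops to a single bond. The product `[H]/N=C1/[NH2+:6][C:4](O)(O)[C-:5]1N` contains a four-membered ring made of C4, C5, N6 and the amidine carbon, with the imino group attached outside the ring. C4 now bears four single bonds, to its two oxygens, to C5 and to N6. N6, with its two hydrogens and two ring bonds, bears a formal positive charge, and C5, with its amino group and two ring bonds, bears a formal negative charge. Both barriers count from the minimum at the reactant end of the path, at B3LYP-D3(BJ)/def2-SVP, with geometries and harmonic frequencies of that level, as an ideal gas at 298.15 K and 1 atm; in this class one molecule passes through the saddle point. A Gibbs free energy of activation adds to the electronic barrier the changes in zero-point energy, thermal enthalpy and, times minus the temperature, entropy. The electronic barrier of this step, 52.7 kcal/mol, becomes 51.3 kcal/mol in free energy: the correction amounts to -1.4 kcal/mol. The class is counted over 77 steps: their median correction is -1.3 kcal/mol, and four in five of them fall between -2.6 kcal/mol and 0.0 kcal/mol; the step told here lies inside that range. On a further step of the class take 1.3 kcal/mol off the electronic barrier and keep a margin of 1.3 kcal/mol: that held in at least four of five counted steps. What the median correction gives here, 51.4 kcal/mol, misses the computed 51.3 kcal/mol by 0.1 kcal/mol: inside the margin.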